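The bonds to be made and broken are read from the labels of `CC(=O)[N-:3][N+:8](C)=[CH2:4].C=CC[CH:9]=[CH2:2]>>C=CC[C@H:9]1[N:3](C(C)=O)[N:8](C)[CH2:4][CH2:2]1`. As drawn, from left to right, this step is a 1,3-dipolar cycloaddition of an azomethine imine to an alkene. The first partner is `[CH2:4]=[N+:8](C)[N-:3]C(C)=O`: N8 carries the positive formal charge, a methyl group and a double bond to the methylene carbon C4, and N3, bonded to N8, carries the negative formal charge and an acetyl group. The second partner is `C=CC[CH:9]=[CH2:2]`, whose reacting double bond joins the terminal methylene carbon C2 to C9, and C9 carries one hydrogen and an allyl group. C4-C2 forms between the two methylene carbons, and N3-C9 forms between the negatively charged nitrogen and the allyl-bearing alkene carbon. C4-N8 drops to a single bond, and C2-C9 drops to a single bond. The product `C=CC[C@@H:9]1[CH2:2][CH2:4][N:8](C)[N:3]1C(C)=O` contains a new five-membered ring of N3, N8, C4, C2 and C9; both ring nitrogens are neutral, and C9 is a stereocentre bearing N3, C2, the allyl group and one hydrogen. Counted from the separated molecules: electronic energies, gas phase, geometries from B3LYP-D3(BJ)/def2-SVP throughout. The barrier of this step: 11.3 kcal/mol at M06-2X/def2-TZVP; 11.1 kcal/mol at ωB97M-V/def2-TZVP; the move, -0.2 kcal/mol. The 97 steps of its class computed alike show -0.2 kcal/mol in the median for that change, eight of ten between -0.7 kcal/mol and +0.1 kcal/mol: this step lies inside that span. The class's median move is small, -0.2 kcal/mol, so it is the allowance that counts; what carries over to a next step computed alike is the barrier at M06-2X/def2-TZVP plus the class's median, with an allowance of 0.5 kcal/mol, as an estimate of the barrier at ωB97M-V/def2-TZVP: eight of ten or more of the counted steps lay inside. If nothing is added, this step's barrier at M06-2X/def2-TZVP is 0.2 kcal/mol off the one at ωB97M-V/def2-TZVP; the class's median added gives a sum of 11.1 kcal/mol, 0.0 kcal/mol away: within the allowance. The 97 steps counted include this step.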